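`C[C:9](=[O:8])[CH:5]=[C:3]=N`

A: The step needs one new bond, C3-O8, between the carbonyl oxygen and the central carbon of the cumulated end. Nothing is cut. In `C[C:9](=[O:8])[CH:5]=[C:3]=N` the chain runs O8, C9, C5, C3, so joining C3 to O8 closes a ring.

B: And the bonds of the chain?

A: As drawn, C9-O8 drops to a single bond, C9-C5 rises to a double bond, and C5-C3 drops to a single bond. The nitrogen keeps its double bond to C3 and ends up outside the ring of `[H]/N=[C:3]1\[O:8][C:9](C)=[CH:5]1`, and the methyl group stays on C9.

B: What does the saddle point look like?

A: There the reacting atoms form a ring of four atoms: C3, O8, C9 and C5. The saddle point and the minima on both sides of it were optimised at B3LYP-D3(BJ)/def2-SVP in the gas phase. Every other level is a single point on those geometries.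

B: Then my questions. How high is the barrier at the level of the geometries? What do the other levels give for it? How far does each of them stand from the geometries' own level? Settle the convention before any energy.

A: The convention is this: unless something else is named, an energy here is an electronic energy at B3LYP-D3(BJ)/def2-SVP in the gas phase, and a barrier is counted from the minimum at the reactant end of the path.

B: The barriers, then, with the other two levels behind the pair that shares a basis set.

A: For this ring closure, on the geometries optimised at B3LYP-D3(BJ)/def2-SVP, the saddle point's and those of the minima on both sides, the barrier in electronic energy above the minimum at the reactant end of the path in the gas phase comes to 24.5 kcal/mol at B3LYP-D3(BJ)/def2-SVP, 24.5 kcal/mol at B3LYP/def2-SVP, 26.3 kcal/mol at M06-2X/def2-TZVP and 24.0 kcal/mol at ωB97M-V/def2-TZVP.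

B: Four levels, one ring closure. And the energy of the ring against the open chain?

A: At the geometries' own level the calculation finds a reaction energy in electronic energy between the minima at the two ends of the path at B3LYP-D3(BJ)/def2-SVP in the gas phase that comes to 17.4 kcal/mol. Left without the dispersion term, the same pair of minima has a reaction energy in electronic energy between the minima at the two ends of the path at B3LYP/def2-SVP//B3LYP-D3(BJ)/def2-SVP in the gas phase that comes to 16.8 kcal/mol. The next level yields a reaction energy in electronic energy between the minima at the two ends of the path at M06-2X/def2-TZVP//B3LYP-D3(BJ)/def2-SVP in the gas phase that comes to 14.2 kcal/mol. The remaining one has a reaction energy in electronic energy between the minima at the two ends of the path at ωB97M-V/def2-TZVP//B3LYP-D3(BJ)/def2-SVP in the gas phase that comes to 13.6 kcal/mol.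

B: Now the shifts of the barrier, in the same order. What does the dispersion term do?

A: For this saddle point, at B3LYP-D3(BJ)/def2-SVP, in electronic energy, the D3(BJ) dispersion term moves the barrier, counted from the minimum at the reactant end of the path, by 0.1 kcal/mol, which counts as about the same.

B: And the two single-point levels?

A: Going from B3LYP-D3(BJ)/def2-SVP to M06-2X/def2-TZVP//B3LYP-D3(BJ)/def2-SVP, in electronic energy in the gas phase, raises the barrier, counted from the minimum at the reactant end of the path, by 1.7 kcal/mol.

B: The other one?

A: Going from B3LYP-D3(BJ)/def2-SVP to ωB97M-V/def2-TZVP//B3LYP-D3(BJ)/def2-SVP, in electronic energy in the gas phase, moves the barrier, counted from the minimum at the reactant end of the path, by 0.5 kcal/mol, which counts as about the same.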